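`C[C:6]#[CH:9].COc1cccc([S:4][OH:8])c1`

A methyl group sits on C6 and one hydrogen on C9, the end carbon, of the triple bond in propyne, `C[C:6]#[CH:9]`. In the sulfenic acid, `COc1cccc([S:4][OH:8])c1`, S4 sits on a benzene ring with a methoxy group meta to the sulfur, and S4 is bonded to O8, which bears H8. These two separate molecules make up the left side; the right side is the single molecule `COc1cccc([S@:4]([C:6](C)=[CH2:9])=[O:8])c1`.

As drawn, from left to right, this step is a syn addition of a sulfenic acid to an alkyne over five centres, giving the vinyl sulfoxide.

Two bonds are new on the product side. C6-S4 joins the sulfur to the carbon bearing the methyl group. C9-H8 places the hydrogen that came off oxygen on the end carbon, which now ends in a methylene group. O8-H8 is the one bond that is gone. C9-C6, drawn triple on the left, is drawn double on the right. The sulfur-oxygen bond, drawn single in the acid, is drawn double in the product. S4 is a drawn stereocentre on the right, its configuration specified in the structure. Neither side carries a formal charge.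

Throughout this class two molecules become one; the geometries, the harmonic frequencies and the energies all come from one level, B3LYP-D3(BJ)/def2-SVP in the gas phase; a reaction energy here is the product side's energy less the reactant side's, taken between the separate, relaxed molecules of the two sides. This step has an electronic reaction energy of -25.3 kcal/mol; with zero-point energy it stands at -22.5 kcal/mol: a correction of +2.8 kcal/mol. Zero-point energy is what vibrations hold even at absolute zero; one molecule made from two has more vibrations than the two had together. Taking every class together, over 22,029 computed steps in which two molecules become one, none larger than 28 non-hydrogen atoms, the median of the corrections is +4.5 kcal/mol and four in five fall between +3.4 kcal/mol and +5.6 kcal/mol; where no class is known, add 4.5 kcal/mol to the electronic reaction energy and keep a margin of 1.1 kcal/mol. That count is mostly of cycloadditions, though, and a whole class of any kind can lie outside its margin. +2.9 kcal/mol is the median correction of 289 counted steps of this one class; four in five of them lie from +2.7 kcal/mol to +3.1 kcal/mol; this step lies inside that range. The reaction energy with zero-point energy of a further step of this class is estimated by its electronic reaction energy plus 2.9 kcal/mol, the margin being 0.2 kcal/mol, that range's farthest reach from its median; it is the correction's spread that the margin measures: how accurate the reaction energy is at this level is another matter. For this step the coarser estimate is -20.8 kcal/mol, the computed value -22.5 kcal/mol: 1.7 kcal/mol away, outside the coarser rule's margin of 1.1 kcal/mol. The class's rule, worked likewise: -25.3 kcal/mol plus 2.9 kcal/mol gives -22.4 kcal/mol, 0.1 kcal/mol from the computed -22.5 kcal/mol, inside the class's margin of 0.2 kcal/mol; on this step the class's rule is the closer of the two.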